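`COC(=O)[C:2]1=[C:8](C(F)(F)F)[CH2:6][S:3](=O)(=O)[CH2:7]1>>COC(=O)[C:2]([C:8](C(F)(F)F)=[CH2:6])=[CH2:7].O=[S:3]=O`

`COC(=O)O[C:2]1=[C:8](C(F)(F)F)[CH2:6][S:3](=O)(=O)[CH2:7]1>>COC(=O)O[C:2]([C:8](C(F)(F)F)=[CH2:6])=[CH2:7].O=[S:3]=O`

Read from left to right, both reactions drawn here are of one class: each is a cheletropic loss of sulfur dioxide from a 3-sulfolene to a diene.

The methoxycarbonyl member and the methoxycarbonyloxy member share one core. Each reactant is a five-membered ring of four carbons and one sulfur, running C2, C8, C6, S3, C7 and back to C2. S3 carries two doubly bonded oxygens and stands between the two methylene carbons, C6 and C7. The ring double bond joins C2 and C8, and C8 bears a trifluoromethyl group.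

The bond changes are common to both members. The C6-S3 and C7-S3 bonds break in the same step, and no bond forms between atoms that are unbonded in the reactant. Within the carbon chain, C6-C8 rises to a double bond, C2-C7 rises to a double bond, and C8-C2 drops to a single bond.

The members differ in one group, the one on C2. In the methoxycarbonyl member, C2 is bonded directly to the carbonyl carbon of a methyl ester group. In the methoxycarbonyloxy member, an oxygen stands between C2 and that carbonyl carbon. The varied group therefore sits on a carbon whose bonds to C7 and C8 both change order, and C2 is next to C7, one end of a breaking bond.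

Each reaction gives sulfur dioxide, which holds S3 and its two oxygens, and an open-chain diene with C6 and C7 as its methylene ends.

A gap is called only where it is larger than 1.0 kcal/mol; for either member a barrier is the height above the reactant at its lowest located minimum; every barrier below is an electronic energy in the gas phase; both levels use one set of geometries, optimised at B3LYP-D3(BJ)/def2-SVP.

The methoxycarbonyl member comes to a barrier of 19.7 kcal/mol at B3LYP-D3(BJ)/def2-SVP, the methoxycarbonyloxy member to one of 21.4 kcal/mol; between the two lies a gap of 1.7 kcal/mol, the methoxycarbonyl member being the lower.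

The barriers at ωB97M-V/def2-TZVP are 33.2 kcal/mol for the methoxycarbonyl member and 36.3 kcal/mol for the methoxycarbonyloxy member: the methoxycarbonyl member has the lower barrier, by 3.1 kcal/mol.

From B3LYP-D3(BJ)/def2-SVP to ωB97M-V/def2-TZVP the methoxycarbonyl member's barrier moves by +13.5 kcal/mol and the methoxycarbonyloxy member's by +14.9 kcal/mol: the gap (the methoxycarbonyloxy member's barrier less the methoxycarbonyl member's) goes from +1.7 kcal/mol to +3.1 kcal/mol and so moves by 1.4 kcal/mol.

With 438 pairs of 294 reactions of this class counted, barriers move by 13.9 kcal/mol in the median, gaps by 0.6 kcal/mol, each taken without its sign; in eight of ten pairs the gap moves by 1.2 kcal/mol at most; of the 266 pairs with a called gap at B3LYP-D3(BJ)/def2-SVP the order is the same at ωB97M-V/def2-TZVP for 229, the other way round for none and too close to call for 37; the class's count takes in this pair too.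

Should a further pair of this class come up, carry the gap over from B3LYP-D3(BJ)/def2-SVP to ωB97M-V/def2-TZVP unchanged and allow 1.2 kcal/mol, which covers eight cases of ten; against a gap's 0.6 kcal/mol, a barrier's own median move is 13.9 kcal/mol: twice as much or more; these numbers are on the change of level alone, not on how true either level is.

This pair's own move of the gap, 1.4 kcal/mol, lies beyond the 1.2 kcal/mol that covers eight cases of ten; the order of the two holds, with the methoxycarbonyl member the lower at B3LYP-D3(BJ)/def2-SVP as at ωB97M-V/def2-TZVP.

How often such an estimate holds was counted on some computed cases of the class; for further cases it may hold less often.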